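How far along its path does the saddle point of this ring closure lie, and does the step go with the others of its class?

Let us begin at the reactant end of the path, before any bond has started to change, with the reaction as drawn: `O=C(C(F)(F)F)[C:6](/[CH:7]=[CH:9]\[CH:8]=[CH2:3])=[CH2:5]>>O=C(C(F)(F)F)[C:6]1=[CH:7][CH:9]=[CH:8][CH2:3][CH2:5]1`.

As drawn, from left to right, this step is a 6 pi electrocyclic ring closure.

The reactant `[CH2:3]=[CH:8]/[CH:9]=[CH:7]\[C:6](=[CH2:5])C(=O)C(F)(F)F` is an open chain of six carbons in a row: C5, C6, C7, C9, C8 and C3. The labels do not run in numerical order, so walk along the chain with care. Three double bonds alternate with two single bonds: C6-C5, C9-C7 and C3-C8 are the double bonds, and C7-C6 and C8-C9 are the single bonds. The central double bond, C9-C7, is drawn cis, with C6 and C8 on the same side of it.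

Now look at what each reacting atom carries. The two ends of the chain, C5 and C3, are both methylene ends, each with two hydrogens and nothing else. C7, C9 and C8 each carry one hydrogen. The one substituent stands on C6: a trifluoroacetyl group, whose carbonyl carbon is bonded directly to C6 and carries a trifluoromethyl group. That group therefore sits one atom in from the C5 end of the chain, while C8, the neighbour of the other end, carries hydrogen.

Next, the bonds. C3-C5 forms, and it is the one new bond of the step, joining the two methylene ends. As drawn, nothing breaks; the other five bonds change their order. C6-C5 drops to a single bond, C9-C7 drops to a single bond, and C3-C8 drops to a single bond. C7-C6 rises to a double bond, and C8-C9 rises to a double bond.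

The product `O=C([C:6]1=[CH:7][CH:9]=[CH:8][CH2:3][CH2:5]1)C(F)(F)F` is a six-membered carbon ring with a ketone side chain. Going round it, we meet C5, C6, C7, C9, C8 and C3, and then C5 again. Its two double bonds, C7-C6 and C8-C9, are joined through the single bond C9-C7, and C5 and C3 are now neighbouring ring methylene groups. The trifluoroacetyl group stays on C6 from one end of the path to the other, and its carbonyl and trifluoromethyl group are drawn alike in both structures.

How far a bond has come means the share that it has made of its change in Wiberg bond order between the path's two ends; energies are electronic, at B3LYP-D3(BJ)/def2-SVP, in the gas phase, counted from the minimum at the reactant end of the path.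

This step's barrier is 15.9 kcal/mol and its reaction energy -29.4 kcal/mol.

The saddle point in numbers: C3-C5 2.28 Å (bond order 0.39).

The 174 steps of its class, computed alike, have a median of 40% for how far the forming bond has come at the saddle point, and eight of ten lie between 37% and 41%; here it is 39%: this step lies inside that span.

Up to a reaction energy of -22.7 kcal/mol, their median, these steps make up the more downhill half, with saddle points at a median of 41%; the other half at 39%: in this class the two halves do not part clearly; this step is of the more downhill half.

Over 87 classes computed alike the classes' saddle points lie at a median of 27% in the most downhill third of the classes, by their median reaction energies (-107.9 kcal/mol to -31.5 kcal/mol), of 39% in the middle third and of 51% in the third at the uphill end (-9.5 kcal/mol to +39.7 kcal/mol); this step's class, at -22.7 kcal/mol, stands in the middle third; for related steps textbooks know this direction, the more downhill the earlier the saddle point, as the Hammond postulate.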